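`O=[C:9]([CH:5]=[N+:3]=[N-:2])[CH2:7]C1OCCO1>>[N:2]#[N:3].O=[C:9]=[CH:5][CH2:7]C1OCCO1`

`O=[C:9]([CH:5]=[N+:3]=[N-:2])[CH2:7]Cc1ccccc1>>[N:2]#[N:3].O=[C:9]=[CH:5][CH2:7]Cc1ccccc1`

The two reactions shown share their class: either one, taken from left to right as drawn, is a Wolff rearrangement.

The labelled atoms N2, N3, C5, C9 and C7 are common to the 1,3-dioxolan-2-yl member and the benzyl member, and each reaction is drawn the same way around them. On the left-hand side stands one molecule: a chain in which N2 and N3 form a diazo unit on C5, C5 is joined to the carbonyl carbon C9, and C9 is joined to C7. On the right-hand side stand two molecules: dinitrogen, made of N2 and N3, and a chain with the oxygen, C9 and C5 in a row, linked by double bonds. The right-hand side has one new bond, C7-C5, which forms. Gone are C7-C9, which breaks, and C5-N3, which breaks and parts the nitrogen atoms from the carbon chain. C9-C5 is drawn single on the left and double on the right; N3-N2 is drawn double on the left and triple on the right. The changed group is the one on C7: a 1,3-dioxolan-2-yl ring in the 1,3-dioxolan-2-yl member, a benzyl group in the benzyl member. On each side it sits directly on C7, an atom whose bonds change.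

A difference of 1.0 kcal/mol or less is too close to call; above that, the lower reaction energy is the more negative or less positive one; either member's reaction energy is a difference between the separate, relaxed molecules of the two sides: right-hand side less left-hand side; the reaction energies compared come from the single level B3LYP-D3(BJ)/def2-SVP, for the gas phase; the structures of reactants and products were optimised once, at B3LYP-D3(BJ)/def2-SVP, and their harmonic frequencies come from that level too; free energy is meant at 298.15 K, with each molecule as an ideal gas at 1 atm; two product molecules have more free motion than the one reactant had, and only the free energy counts that gain of entropy.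

The 1,3-dioxolan-2-yl member has a reaction energy of -23.7 kcal/mol in electronic energy, the benzyl member one of -20.9 kcal/mol; the 1,3-dioxolan-2-yl member's reaction energy is the lower of the two, by 2.8 kcal/mol.

For the reaction energy in free energy the calculation returns -36.0 kcal/mol for the 1,3-dioxolan-2-yl member and -33.3 kcal/mol for the benzyl member; the difference comes to 2.7 kcal/mol, and the lower value belongs to the 1,3-dioxolan-2-yl member.

On paper, the benzyl member's reaction forwards and the 1,3-dioxolan-2-yl member's backwards add up to an exchange, whose energy is the benzyl member's reaction energy less the 1,3-dioxolan-2-yl member's.

On going from electronic energy to free energy the reaction energy of the 1,3-dioxolan-2-yl member shifts by -12.3 kcal/mol, the one of the benzyl member by -12.4 kcal/mol: the difference goes from +2.8 kcal/mol to +2.7 kcal/mol, a change of 0.1 kcal/mol.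

For this class the count runs over 135 pairs, which draw on 108 reactions: this change of the kind of energy shifts a reaction energy by 12.5 kcal/mol and the difference within a pair by 0.4 kcal/mol, median sizes; in eight pairs out of ten the difference changes by at most 0.7 kcal/mol; ranking is possible in electronic energy for 63 pairs: in free energy the ranking comes out the same in 48, opposite in none, too close to call in 15; this pair is one of the pairs counted for the class.

If a further pair from the class is to be judged, the difference in electronic energy is kept as the estimate in free energy, with 0.7 kcal/mol either way covering eight cases out of ten; the lower member stays the lower in 48 of 63 pairs that can be ranked; one reaction energy alone shifts by 12.5 kcal/mol in the median, at least double the 0.4 kcal/mol of a difference; whether the harmonic treatment is right in itself, these counts do not say.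

This pair's own difference changes by 0.1 kcal/mol between the two settings, within the rule's 0.7 kcal/mol; the ranking is the same both times: the 1,3-dioxolan-2-yl member lies lower in electronic energy and in free energy.

How often such an estimate holds was counted on some computed cases of the class; for further cases it may hold less often.

B3LYP-D3(BJ)/def2-SVP puts the electronic reaction energies too high: on the same geometries ωB97M-V/def2-TZVP gives -35.3 kcal/mol for the 1,3-dioxolan-2-yl member and -32.1 kcal/mol for the benzyl member.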